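`Clc1ccc([N:5]=[N+:4]=[N-:6])cc1.NC(=O)[CH:9]=[CH2:7]`

Two bonds have to be made here: N5-C7 forms and N6-C9 forms. No bond of the drawn structures is cut outright.

Which molecules bring these atoms? The azide `Clc1ccc([N:5]=[N+:4]=[N-:6])cc1` carries N5 on its chlorophenyl ring, N4 in the middle with the formal positive charge, and N6 at the end with the formal negative charge. The alkene `NC(=O)[CH:9]=[CH2:7]` has the methylene carbon C7 and, next to it, C9, which bears the amide group.

What does the product look like? In `NC(=O)[C@H:9]1[N:6]=[N:4][N:5](c2ccc(Cl)cc2)[CH2:7]1` the chain N5, N4, N6 and the two carbons have been joined, so a ring of five atoms is closed. C7-C9 drops to a single bond. N5-N4 drops to a single bond as well. The aryl group stays on N5 and the amide group stays on C9.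

What shape does the saddle point have? The reacting atoms form a ring of five atoms there, and the amide carbonyl group lies s-cis to the reacting C7-C9 double bond.

How high is the barrier, and how does its value depend on the level chosen for the energy? A convention comes before any value: barriers are counted from the separated molecules; unless something else is named they are given in electronic energy, in the gas phase, at B3LYP-D3(BJ)/def2-SVP. The saddle point and the minima on both sides were optimised at this level, and every other level named below is a single point on those geometries.

What do the structures' own level and energy say? The search yields a barrier in electronic energy above the separated molecules at B3LYP-D3(BJ)/def2-SVP in the gas phase that comes to 10.1 kcal/mol. For the whole step the same treatment has a reaction energy in electronic energy between the separate, relaxed molecules of the two sides at B3LYP-D3(BJ)/def2-SVP in the gas phase that comes to -31.5 kcal/mol.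

What happens when the same name is written with its correction term left off? The answer is a barrier in electronic energy above the separated molecules at B3LYP/def2-SVP//B3LYP-D3(BJ)/def2-SVP in the gas phase that comes to 16.8 kcal/mol. As for the shift, in electronic energy in the gas phase, the change from B3LYP-D3(BJ)/def2-SVP to B3LYP/def2-SVP//B3LYP-D3(BJ)/def2-SVP raises the barrier, counted from the separated molecules, by 6.7 kcal/mol.

What does the other basis set give, with the original name kept? On the same geometries the calculation finds a barrier in electronic energy above the separated molecules at B3LYP-D3(BJ)/def2-TZVP//B3LYP-D3(BJ)/def2-SVP in the gas phase that comes to 13.7 kcal/mol. Against the starting value, in electronic energy in the gas phase, the change from B3LYP-D3(BJ)/def2-SVP to B3LYP-D3(BJ)/def2-TZVP//B3LYP-D3(BJ)/def2-SVP raises the barrier, counted from the separated molecules, by 3.6 kcal/mol.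

What of the next level by name? On those geometries it comes out with a barrier in electronic energy above the separated molecules at M06-2X/6-31G(d)//B3LYP-D3(BJ)/def2-SVP in the gas phase that comes to 13.6 kcal/mol. Here in electronic energy in the gas phase, the change from B3LYP-D3(BJ)/def2-SVP to M06-2X/6-31G(d)//B3LYP-D3(BJ)/def2-SVP raises the barrier, counted from the separated molecules, by 3.5 kcal/mol.

And the remaining pair of levels? For one of them, in electronic energy in the gas phase, the change from B3LYP-D3(BJ)/def2-SVP to ωB97X-D/def2-SVP//B3LYP-D3(BJ)/def2-SVP raises the barrier, counted from the separated molecules, by 4.1 kcal/mol. For the other, in electronic energy in the gas phase, the change from B3LYP-D3(BJ)/def2-SVP to ωB97X-D/def2-TZVP//B3LYP-D3(BJ)/def2-SVP raises the barrier, counted from the separated molecules, by 7.9 kcal/mol.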